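What the forecaster could see was the reaction as drawn, with its list of changing bonds: `COC(=O)[C:8]([C:2](C(=O)N(C)C)=[CH2:9])=[N+:6]=[N-:3]>>COC(=O)[C:8]1=[C:2](C(=O)N(C)C)[CH2:9][N:3]=[N:6]1`. What it could not see was any number of the calculation. The drawing itself shows a good deal. C8 is the diazo carbon and carries the ester group. C8 is joined to C2, and C2 carries the dimethylamide group and the methylene end C9. N3 is the terminal nitrogen of the diazo group, attached through N6. The product as drawn holds a five-membered ring. Within that ring, C9-N3 forms, C2-C8 rises to a double bond, and C9-C2 and C8-N6 drop to single bonds. As drawn, from left to right, this step is a 1,5-electrocyclisation of a vinyldiazo compound to a 3H-pyrazole.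

The forecaster reasoned that the ester and the amide would both stabilise the open diazo compound. It reasoned that the starting material would therefore be reluctant to give up its delocalisation. The forecaster thought that the amide would make C9 a somewhat electron-poor terminus, and that this terminus would welcome the diazo nitrogen; here the forecaster mistook that nitrogen for the nucleophilic end, which in a diazo compound is the carbon. The forecaster expected a barrier above that of the unsubstituted parent, since the acceptor on C8 should hold the diazo group back. For the geometry, the forming bond was expected to stretch well beyond a normal carbon-nitrogen single bond, with the two atoms clearly engaged. The loss of diazo delocalisation and the stabilisation of the closed ring were expected to balance roughly. The forecaster judged that the transition state should sit neither very early nor very late, since the reaction should be exothermic but not extremely so. The forecaster concluded with a figure for the barrier, a distance for C9-N3 and a position for the transition state.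

The discussion can now take the calculation point by point, beginning with the geometry. The optimised structure of the saddle point has a C9-N3 distance of 2.16 Å at the transition state. The forecast of 2.15 Å for C9-N3 was 0.01 Å too short, which counts as a hit. The same pair of atoms then has a C9-N3 distance of 1.46 Å at the product end of the path.

The progress of the bonds needs one convention: by bond order is meant the Wiberg bond order in the IAO basis, by charge the IAO charge, at B3LYP-D3(BJ)/def2-SVP. The computed saddle point has a bond order of 0.45 for C9-N3 at the transition state. C9-N3 has covered 41% of the way to its product bond order. Three other bonds stand at a bond order of 1.35 for C2-C8, a bond order of 1.42 for C9-C2 and a bond order of 2.14 for N6-N3. The blind forecast that the transition state would be central holds: this is a central transition state. As for the course of the reaction, the path runs in one stage.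

Energies come next. The level is ωB97M-V/def2-TZVP//B3LYP-D3(BJ)/def2-SVP in the gas phase and the energies are given in electronic energy, unless something else is named; a barrier is counted from the minimum at the reactant end of the path. For the step as a whole, the calculation has a reaction energy in electronic energy between the minima at the two ends of the path at ωB97M-V/def2-TZVP//B3LYP-D3(BJ)/def2-SVP in the gas phase that comes to -9.3 kcal/mol. Going from the gas phase to the SMD (solvation model based on density) continuum model of acetonitrile at B3LYP-D3(BJ)/def2-SVP, in electronic energy, lowers the barrier, counted from the reactant at its lowest located minimum, by 1.6 kcal/mol. In the same way, going from the gas phase to the SMD (solvation model based on density) continuum model of toluene at B3LYP-D3(BJ)/def2-SVP, in electronic energy, moves the barrier, counted from the reactant at its lowest located minimum, by 0.6 kcal/mol, which counts as about the same. The remaining question is the height of the barrier across the methods. With the saddle point and the minima on both sides kept as optimised at B3LYP-D3(BJ)/def2-SVP, the barrier in electronic energy above the minimum at the reactant end of the path in the gas phase comes to 25.8 kcal/mol at B3LYP-D3(BJ)/def2-SVP, 25.7 kcal/mol at B3LYP-D3(BJ)/def2-TZVP, 30.4 kcal/mol at M06-2X/def2-TZVP, 28.3 kcal/mol at ωB97X-D/def2-SVP and 27.4 kcal/mol at ωB97M-V/def2-TZVP. The blind forecast of 22.0 kcal/mol for the barrier in electronic energy above the minimum at the reactant end of the path at ωB97M-V/def2-TZVP//B3LYP-D3(BJ)/def2-SVP in the gas phase was 5.4 kcal/mol too low.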